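The ring of atoms in which the bonds change is the one closed in this reaction: `CC[CH:1]=[N+:5]=[N-:6].C[CH:9]=[S:3]>>CC[C@H:1]1[N:5]=[N:6][C@H:9](C)[S:3]1`.

As drawn, from left to right, this step is a 1,3-dipolar cycloaddition of a diazo compound to a thiocarbonyl group.

Which molecules stand on the two sides? The left side has two: the diazo compound `CC[CH:1]=[N+:5]=[N-:6]`, whose carbon chain ends in C1, which carries N5 and then N6, and the thiocarbonyl compound `C[CH:9]=[S:3]`, whose sulfur S3 sits on C9. The right side has one: `CC[C@H:1]1[N:5]=[N:6][C@H:9](C)[S:3]1`, a ring of five atoms, running C1, N5, N6, C9, S3.

Which bonds are new on the product side? Two bonds form, C1-S3 and N6-C9.

What happens to the double bonds of the left side? C1-N5 drops to a single bond. S3-C9 drops to a single bond. The plus charge on N5 and the minus charge on N6 are drawn on the left side alone.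

What sits at the carbons that take the new bonds? C1 bears an ethyl group and one hydrogen, and C9 bears a methyl group and one hydrogen. Each is a stereocentre in the drawn product.

A single level serves throughout, B3LYP-D3(BJ)/def2-SVP in the gas phase, for geometries and harmonic frequencies too; both reaction energies are differences between the separate, relaxed molecules of the two sides, product side less reactant side; the class is one in which two molecules become one.

The electronic reaction energy of this step, -36.2 kcal/mol, becomes -31.7 kcal/mol with zero-point energy: the correction amounts to +4.5 kcal/mol.

Zero-point energy is what vibrations hold even at absolute zero; where two molecules join, part of their translation and rotation turns into new vibrations, which add to the product side's zero-point energy.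

Class aside, over 22,029 computed steps in which two molecules become one, none larger than 28 non-hydrogen atoms, the corrections have their median at +4.5 kcal/mol; +3.4 kcal/mol to +5.6 kcal/mol holds four in five; for a step whose class is not counted, that gives: electronic reaction energy plus 4.5 kcal/mol, margin 1.1 kcal/mol. That margin comes from the classes counted, most of them cycloadditions, and holds less often outside them.

+4.0 kcal/mol is the median correction of 71 counted steps of this one class; four in five of them lie from +3.4 kcal/mol to +4.7 kcal/mol; this step lies inside that range.

With the class known, add 4.0 kcal/mol to a further step's electronic reaction energy to get the one with zero-point energy, with a margin of 0.7 kcal/mol, that range's farthest reach from its median; both margins are on the correction between the two kinds of energy, neither on the level's own error.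

For this step the coarser estimate, -31.7 kcal/mol, meets the computed value to the tenth.

The class's rule, worked likewise: -36.2 kcal/mol plus 4.0 kcal/mol gives -32.2 kcal/mol, 0.5 kcal/mol from the computed -31.7 kcal/mol, inside the class's margin of 0.7 kcal/mol; on this step the rule by the count of molecules is the closer of the two.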